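In `CC(C)[N:5]=[N+:2]=[N-:4].C[C:3](C(=O)C(F)(F)F)=[CH2:9]>>CC(C)[N:5]1[N:2]=[N:4][C@:3](C)(C(=O)C(F)(F)F)[CH2:9]1`, N5 of the azide bears an isopropyl group, and N4 is its unsubstituted terminal nitrogen. C9 is a bare methylene end, and its neighbour C3 carries a methyl group and a trifluoroacetyl group. The step drawn here, read from left to right, is a 1,3-dipolar cycloaddition of an azide to an alkene. Two bonds form, N5-C9 and N4-C3. C9-C3 drops to a single bond, and so does N5-N2. The product holds a ring of five atoms: N5, N2, N4, C3 and C9.

From the structures one would expect the trifluoroacetyl group to lower the empty orbital of the alkene, which should open it to the filled orbital of the azide. The forecaster reasoned that the bond from N4 to C3 would have to form against the methyl and acyl groups on that carbon. The linear azide should also have to bend and give up its delocalization before bond formation pays off. For the overall change, the forecaster reasoned that trading two pi bonds for two sigma bonds and a ring would be strongly favourable. It expected the quaternary carbon C3 and the new ring to moderate that gain.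

Unless the sentence names something else, read every energy as electronic energy at ωB97M-V/def2-TZVP on geometries from B3LYP-D3(BJ)/def2-SVP in the gas phase and every barrier as measured from the separated molecules. For the saddle point of this step the calculation places a barrier of 14.6 kcal/mol in electronic energy above the separated molecules at ωB97M-V/def2-TZVP//B3LYP-D3(BJ)/def2-SVP in the gas phase. The blind forecast of 24.0 kcal/mol for the barrier in electronic energy above the separated molecules at ωB97M-V/def2-TZVP//B3LYP-D3(BJ)/def2-SVP in the gas phase proved 9.4 kcal/mol too high.

Zero-point energy comes in next, with a barrier of 15.7 kcal/mol in electronic energy with zero-point energy above the separated molecules at ωB97M-V/def2-TZVP//B3LYP-D3(BJ)/def2-SVP in the gas phase. Enthalpy gives a barrier of 15.3 kcal/mol in enthalpy above the separated molecules at ωB97M-V/def2-TZVP//B3LYP-D3(BJ)/def2-SVP in the gas phase. Free energy brings a barrier of 29.3 kcal/mol in free energy (harmonic, 1 atm) above the separated molecules at ωB97M-V/def2-TZVP//B3LYP-D3(BJ)/def2-SVP in the gas phase. The other standard state yields a barrier of 27.4 kcal/mol in free energy (harmonic, 1 M) above the separated molecules at ωB97M-V/def2-TZVP//B3LYP-D3(BJ)/def2-SVP in the gas phase. The treatment of low modes after Grimme gives each vibration an entropy between that of a harmonic oscillator and that of a free rotor, the softer the vibration, the closer to the rotor, and it leaves zero-point energy and enthalpy harmonic. That treatment gives a barrier of 29.7 kcal/mol in free energy (low modes after Grimme, 1 atm) above the separated molecules at ωB97M-V/def2-TZVP//B3LYP-D3(BJ)/def2-SVP in the gas phase. Its counterpart at the other standard state is a barrier of 27.8 kcal/mol in free energy (low modes after Grimme, 1 M) above the separated molecules at ωB97M-V/def2-TZVP//B3LYP-D3(BJ)/def2-SVP in the gas phase.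

The remaining question is what other levels make of the same geometries. One set of structures, the saddle point and the minima on both sides as optimised at B3LYP-D3(BJ)/def2-SVP, gives a barrier in electronic energy above the separated molecules in the gas phase of 7.8 kcal/mol at B3LYP-D3(BJ)/def2-SVP, 7.5 kcal/mol at B3LYP-D3(BJ)/6-31G(d), 12.9 kcal/mol at M06-2X/6-311+G(d,p), 12.3 kcal/mol at PBE0-D3(BJ)/def2-TZVP and 14.6 kcal/mol at ωB97M-V/def2-TZVP. Level by level, set against B3LYP-D3(BJ)/def2-SVP, B3LYP-D3(BJ)/6-31G(d)//B3LYP-D3(BJ)/def2-SVP moves the barrier, counted from the separated molecules, by 0.3 kcal/mol: the two values count as about the same; both barriers are in electronic energy in the gas phase. In the second comparison, set against B3LYP-D3(BJ)/def2-SVP, M06-2X/6-311+G(d,p)//B3LYP-D3(BJ)/def2-SVP raises the barrier, counted from the separated molecules, by 5.1 kcal/mol; both barriers are in electronic energy in the gas phase. In the third, set against B3LYP-D3(BJ)/def2-SVP, PBE0-D3(BJ)/def2-TZVP//B3LYP-D3(BJ)/def2-SVP raises the barrier, counted from the separated molecules, by 4.5 kcal/mol; both barriers are in electronic energy in the gas phase.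

Past the saddle point the path leads to `CC(C)N1C[C@@](C)(C(=O)C(F)(F)F)N=N1`. The step has a reaction energy of -16.8 kcal/mol in electronic energy between the minima at the two ends of the path at B3LYP-D3(BJ)/def2-SVP in the gas phase. It also has a reaction energy of -21.9 kcal/mol in electronic energy between the minima at the two ends of the path at ωB97M-V/def2-TZVP//B3LYP-D3(BJ)/def2-SVP in the gas phase. It likewise has a reaction energy of -26.3 kcal/mol in electronic energy between the separate, relaxed molecules of the two sides at ωB97M-V/def2-TZVP//B3LYP-D3(BJ)/def2-SVP in the gas phase. The blind forecast of -22.0 kcal/mol for the reaction energy in electronic energy between the separate, relaxed molecules of the two sides at ωB97M-V/def2-TZVP//B3LYP-D3(BJ)/def2-SVP in the gas phase proved 4.3 kcal/mol too high.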